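Draw the two substrates side by side, `C/[N:3]=[C:6](/[CH:2]=[CH:7]\[O:4][SiH:5](C)C)C(F)F` and `C/[N:3]=[C:6](/[CH:2]=[CH:7]\[O:4][SiH:5](C)C)C(F)(F)F`, and the reacting part is the same in both. A dimethylsilyl group sits on the enol oxygen O4, and a methyl group sits on the imine nitrogen N3. N3 is double-bonded to C6, C6 is joined to C2, C2 is double-bonded to C7, and C7 carries O4. The silyl group moves from oxygen to nitrogen: N3-Si5 forms and O4-Si5 breaks. Along the chain, C7-O4 rises to a double bond, C2-C7 drops to a single bond, C6-C2 rises to a double bond and N3-C6 drops to a single bond.

The one change sits on C6, next to N3, the atom that takes on silicon. The group there is difluoromethyl in one member and trifluoromethyl in the other: a hydrogen swapped for a fluorine.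

What should that swap do? The forecaster pictured N3 attacking silicon as the nucleophile. The forecaster reasoned that the trifluoromethyl group would pull electron density from C6 harder than the difluoromethyl group. It reasoned that this pull would make N3 a poorer donor toward silicon. It expected the N3-Si5 bond to be more costly to form at the saddle point of the trifluoromethyl member. The forecaster expected the difluoromethyl member to have the lower barrier. It also guessed the size of the gap between the two barriers.

The level is ωB97M-V/def2-TZVP//B3LYP-D3(BJ)/def2-SVP in the gas phase and the energies are given in electronic energy, unless something else is named; a barrier is counted from the reactant at its lowest located minimum. The blind forecast that the difluoromethyl member would have the lower barrier holds: the barrier in electronic energy above the reactant at its lowest located minimum at ωB97M-V/def2-TZVP//B3LYP-D3(BJ)/def2-SVP in the gas phase for the difluoromethyl member, 4.1 kcal/mol, is lower than that for the trifluoromethyl member, 5.4 kcal/mol. As for the size of the gap, the blind forecast of 1.5 kcal/mol for the gap by which the difluoromethyl member would lie below the other, both barriers taken in electronic energy above the reactant at its lowest located minimum at ωB97M-V/def2-TZVP//B3LYP-D3(BJ)/def2-SVP in the gas phase, came out 0.2 kcal/mol too large, which counts as a hit. Side by side, the barrier in electronic energy above the reactant at its lowest located minimum at ωB97M-V/def2-TZVP//B3LYP-D3(BJ)/def2-SVP in the gas phase of the trifluoromethyl member lies 1.3 kcal/mol above that of the difluoromethyl member.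

Now to the two transition states. The swapped group stands beside N3. The bond to ask about next is N3-Si5, and then O4-Si5. The bond orders are of Wiberg's kind, in the IAO basis, at B3LYP-D3(BJ)/def2-SVP. Here the two members are about the same in the N3-Si5 distance, the O4-Si5 distance, the share of its change in bond order that N3-Si5 has made and the share of its change in bond order that O4-Si5 has made, all at the transition state.

Each member can also be read on its own. At the transition state of the difluoromethyl member, O4-Si5 is less advanced than N3-Si5, and N3-Si5 is further along than O4-Si5 at the transition state of the trifluoromethyl member. Along the path, the transition state is central in both members.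

The step ends at the products, `C[N:3](/[C:6](=[CH:2]\[CH:7]=[O:4])C(F)F)[SiH:5](C)C` and `C[N:3](/[C:6](=[CH:2]\[CH:7]=[O:4])C(F)(F)F)[SiH:5](C)C`, with silicon on N3 and an aldehyde carbon at C7. For the two ends of the step, the reaction energy in electronic energy between the separate, relaxed molecules of the two sides at ωB97M-V/def2-TZVP//B3LYP-D3(BJ)/def2-SVP in the gas phase for the difluoromethyl member, 0.9 kcal/mol, and that for the trifluoromethyl member, 1.8 kcal/mol, are about the same.

Last comes a second pair of barriers: the barrier in electronic energy above the reactant at its lowest located minimum at B3LYP-D3(BJ)/def2-SVP in the gas phase for the trifluoromethyl member, 4.9 kcal/mol, is higher than that for the difluoromethyl member, 3.8 kcal/mol.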